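Bonds first: in `COc1ccccc1[C:3]#[N+:9][CH-:1][C:6](C)=[CH2:7]>>COc1ccccc1[C:3]1=[N:9][CH:1]=[C:6](C)[CH2:7]1` C3-C7 has to be made, and what has to be broken comes down to one of the three links of C3-N9 and one of the two links of C6-C7.

As drawn, from left to right, this step is a 1,5-electrocyclisation of a C-vinyl nitrile ylide.

The reactant is an open chain with formal charges: N9 carries the plus and C1 the minus. C3 is triple-bonded to N9 and bears a benzene ring with a methoxy group on the ring carbon next to the point of attachment. From N9 the chain runs to C1, a carbon with one hydrogen, and on to C6, which bears a methyl group and is double-bonded to C7, a terminal methylene end. C3 and C7 are the two ends of this chain, and the new C3-C7 bond joins them. In the same step C3-N9 becomes a double bond, C6-C7 drops to a single bond and C1-C6 rises to a double bond. The product is a neutral five-membered ring of C3, N9, C1, C6 and C7, in which C7 is now a ring methylene between C3 and C6.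

On geometries from B3LYP-D3(BJ)/def2-SVP throughout: electronic energies in the gas phase, with barriers from the reactant at its lowest located minimum. Between B3LYP-D3(BJ)/def2-SVP and B3LYP-D3(BJ)/def2-TZVP this step's barrier moves by -0.8 kcal/mol: from 15.0 kcal/mol to 14.2 kcal/mol. The 145 steps of its class computed alike show -0.6 kcal/mol in the median for that change, eight of ten between -1.0 kcal/mol and -0.4 kcal/mol: this step lies inside that span. Take what B3LYP-D3(BJ)/def2-SVP gives for the barrier of a next step computed alike, add the class's median, and the result estimates the B3LYP-D3(BJ)/def2-TZVP barrier within an allowance of 0.4 kcal/mol: in eight of ten cases or more a counted step stayed within the allowance. The bare distance between this step's two barriers is 0.8 kcal/mol; the sum comes to 14.4 kcal/mol with the median, 0.2 kcal/mol away: within the allowance. This step is itself among the 145 steps counted.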